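The bond to be made in `[H]/[N:8]=[C:2](/N)[C:1](=O)[NH:5]N>>N[C:2]([NH:8][NH:5]N)=[C:1]=O` is N5-N8 and the bond to be broken is N5-C1. Sorted by what happens to the bonds, this step stands with steps that start from one molecule, from a public data set, recomputed alike, in which likewise a nitrogen-nitrogen bond forms, a carbon-nitrogen bond breaks, a carbon-carbon single bond becomes a double bond and a carbon-nitrogen double bond becomes a single bond. Membership goes by the changing bonds and by which of them share an atom, not by what else the molecule bears; the largest member has 9 non-hydrogen atoms.

The reactant is one open-chain molecule built around the carbons C1 and C2, which are joined by a single bond. C2 is the carbon of an amidine: it carries an amino group, and its double bond runs to N8, which bears one hydrogen. C1 is the carbonyl carbon of a hydrazide: it carries a doubly bonded oxygen and is joined by a single bond to N5. N5 bears one hydrogen and an amino group of its own. N5 and N8 stand three bonds apart in the reactant, along the path through C1 and C2. At the saddle point N5, C1, C2 and N8 form a ring of four atoms. Two further bonds change order: C1-C2 rises to a double bond, and C2-N8 drops to a single bond. The product is a ketene, with C1 doubly bonded to the oxygen and to C2. C2 now bears the amino group and N8, and N8 and N5 each bear one hydrogen in a new chain of three nitrogens that ends in the amino group carried by N5.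

Both barriers are electronic energies in the gas phase, counted from the minimum at the reactant end of the path, on geometries from B3LYP-D3(BJ)/def2-SVP. The barrier of this step: 89.1 kcal/mol at B3LYP-D3(BJ)/def2-SVP; 93.0 kcal/mol at ωB97M-V/def2-TZVP; the move, +3.9 kcal/mol. That move has a median of +2.0 kcal/mol in its class (67 steps computed alike) and runs from -0.9 kcal/mol to +4.8 kcal/mol in eight of ten: this step lies inside that span. Here the allowance outweighs the class's median move, +2.0 kcal/mol; the barrier at ωB97M-V/def2-TZVP of a next step computed alike is estimated by its barrier at B3LYP-D3(BJ)/def2-SVP with the class's median added, give or take 2.9 kcal/mol: it held in eight of ten or more of these steps. With nothing added this step's barriers at B3LYP-D3(BJ)/def2-SVP and at ωB97M-V/def2-TZVP lie 3.9 kcal/mol apart; adding the median gives 91.1 kcal/mol and leaves 1.9 kcal/mol: within the allowance. The 67 steps counted include this step.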